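Two molecules meet here. One is `[CH:4]#[N+:2][O-:5]`, a chain of three atoms: the carbon C4 with its hydrogen, the nitrogen N2 with a formal positive charge, and the oxygen O5 with a formal negative charge. The other is `O=C1CCC[CH:1]=[C:6]1F`, a six-membered ring with a ketone in it. Its double bond joins C1 and C6. C6 stands next to the carbonyl carbon and carries a fluorine; C1 carries a hydrogen and is joined to a methylene group of the ring.

Which ways are open? The chain can lie across the double bond in two orientations. On path 1, C4-C1 forms and O5-C6 forms, which gives `O=C1CCC[C@@H:1]2[CH:4]=[N:2][O:5][C@:6]12F`. On path 2, C4-C6 forms and O5-C1 forms, which gives `O=C1CCC[C@H:1]2[O:5][N:2]=[CH:4][C@@:6]12F`. In both products the former double bond of the ring is drawn single, the bond C4-N2 is drawn double, and the fluorine sits where the two rings meet. On either path the reacting atoms make a ring of five atoms at the transition state.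

What would one expect from the structures alone? The forecaster reasoned that conjugation with the carbonyl group would leave C1 the electron-poor end of the double bond. It mistook C4 for the nucleophilic end of the chain, which in a nitrile oxide like this one is the oxygen, and so reasoned that C4 should pair best with C1 and O5 with C6. The forecaster thought that a carbon bearing both fluorine and a new bond to oxygen would be stabilised, and that this should be felt at the transition state already. It thought that the approach of C4 to the fully substituted C6 would be hindered. The forecaster expected that path 1 would have the lower barrier.

For all that follows, energies are given in electronic energy at ωB97M-V/def2-TZVP//B3LYP-D3(BJ)/def2-SVP in the gas phase, unless something else is named, and a barrier is counted from the separated molecules. As to the two barriers, the blind forecast that path 1 would have the lower barrier does not hold: the barrier in electronic energy above the separated molecules at ωB97M-V/def2-TZVP//B3LYP-D3(BJ)/def2-SVP in the gas phase on path 1, 14.6 kcal/mol, and that on path 2, 14.2 kcal/mol, are about the same.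

How wide is the gap? In the calculation, the barrier in electronic energy above the separated molecules at ωB97M-V/def2-TZVP//B3LYP-D3(BJ)/def2-SVP in the gas phase of path 2 and that of path 1 lie 0.4 kcal/mol apart, which counts as about the same. On the question of a winner, path 2 and path 1 lie too close to name a winner.

How far have the new bonds come at each saddle point? Here by bond order is meant the Wiberg bond order in the IAO basis, by charge the IAO charge, at B3LYP-D3(BJ)/def2-SVP. The overall finding is that the transition state is early in both paths. For the carbon-carbon bond, C4-C1 has made 34% of its change in bond order at the transition state of path 1, and for the carbon-oxygen bond, O5-C6 has made 15% of its change in bond order. Accordingly, at the transition state of path 1, C4-C1 is further along than O5-C6. On the other route, C4-C6 has made 32% of its change in bond order at the transition state of path 2, while O5-C1 has made 28% of its change in bond order.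

Where does the charge sit? On the three-atom chain, the two paths are about the same in the charge on C4 and the charge on O5, all at the transition state. The two carbons of the ring's double bond are what is left to look at. The computed saddle point has a charge of -0.16 e on C1 at the transition state of path 1 and a charge of 0.26 e on C6. Its rival carries a charge of 0.21 e on C6 at the transition state of path 2 and a charge of -0.10 e on C1.

What do the products say? Both sides of the fork end in a bicyclic product, and the reaction energy in electronic energy between the separate, relaxed molecules of the two sides at ωB97M-V/def2-TZVP//B3LYP-D3(BJ)/def2-SVP in the gas phase on path 1, -50.8 kcal/mol, is lower than that on path 2, -44.4 kcal/mol.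

What remains is the level at which the geometries were optimised, where the barrier in electronic energy above the separated molecules at B3LYP-D3(BJ)/def2-SVP in the gas phase on path 2, 10.7 kcal/mol, is higher than that on path 1, 9.2 kcal/mol.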